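In `CCC[C:5]#[N+:6][S-:8].C1C[C:2](=[O:1])C1>>CCC[C:5]1=[N:6][S:8][O:1][C:2]12CCC2`, two bonds form, C5-C2 and S8-O1. No bond breaks outright: C2-O1 drops to a single bond and C5-N6 drops to a double bond. Of the two molecules, partner A is `CCC[C:5]#[N+:6][S-:8]`, which bears C5, N6 and S8, and partner B is `[O:1]=[C:2]1CCC1`, which bears O1 and C2. As drawn, from left to right, this step is a 1,3-dipolar cycloaddition of a nitrile sulfide to a carbonyl group. This way round is one of two ways in which these two partners could add; calculation alone does not settle which way such partners take in an experiment.

A propyl chain sits on C5, which is joined to N6. The drawing places a formal positive charge on N6 and a formal negative charge on S8. C2 is the carbonyl carbon of the ketone, and its two remaining bonds belong to the ring. The ketone is a four-membered ring. The product is a spiro compound, in which a five-membered ring shares one carbon with a four-membered ring.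

This leaves several questions open. How far apart are the joining atoms at the saddle point? Which of the two new bonds has come further there? Which partner gives up charge? How high is the climb, what does it cost to bend each partner, and where does the step end?

The optimised saddle point has C5-C2 at 1.96 Å and S8-O1 at 2.51 Å at the transition state. The corresponding values in the product are a C5-C2 distance of 1.53 Å at the product end of the path and an S8-O1 distance of 1.73 Å. Bond orders are Wiberg bond orders in the IAO basis and charges are IAO charges, at B3LYP-D3(BJ)/def2-SVP. C5-C2 has made 45% of its change in bond order at the transition state, and S8-O1 has made 30% of its change in bond order. Put as a comparison, at the transition state, S8-O1 is less advanced than C5-C2. In the two multiple bonds, the calculation has C5-N6 with a bond order of 2.04 at the transition state and C2-O1 with a bond order of 1.55. On the position of this point, the transition state is early, and the path has a single stage.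

Next comes the flow of charge. Partner A has given up 0.21 e of charge at the transition state, and partner B has taken up 0.21 e of charge at the transition state. The sulfur end of partner A shows -0.13 e on S8 at the reactant end of the path and 0.21 e on S8 at the transition state. The carbonyl carbon shows 0.40 e on C2 at the reactant end of the path and 0.28 e on C2 at the transition state.

Now the energies. Unless something else is named, barriers are counted from the separated molecules and given in electronic energy, in the gas phase, at ωB97M-V/def2-TZVP//B3LYP-D3(BJ)/def2-SVP. The calculation gives a barrier of 22.7 kcal/mol in electronic energy above the separated molecules at ωB97M-V/def2-TZVP//B3LYP-D3(BJ)/def2-SVP in the gas phase.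

The cost of bending the partners comes from a separate analysis. The electronic distortion energy of partner A at B3LYP-D3(BJ)/def2-SVP in the gas phase, 20.1 kcal/mol, is larger than that of partner B, 14.3 kcal/mol. In this analysis, the 20.1 kcal/mol of electronic energy to distort partner A, the 14.3 kcal/mol of electronic energy to distort partner B and the electronic interaction energy of -17.3 kcal/mol between them add up to the barrier of 17.1 kcal/mol in electronic energy above the separated molecules at B3LYP-D3(BJ)/def2-SVP in the gas phase.

For the end of the step, the calculation has a -22.0 kcal/mol reaction energy in electronic energy between the separate, relaxed molecules of the two sides at ωB97M-V/def2-TZVP//B3LYP-D3(BJ)/def2-SVP in the gas phase.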